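Begin with what the forecaster could see: the two structures, the bonds that change, the level, the medium and the question asked. It could see no number of the calculation, neither an energy nor a distance nor a charge. You start from the same place. Here is the drawing: `N#CC[C:6](CC#N)=[S+:3][O-:4].C[C:2]#[C:9]c1ncco1>>C[C:2]1=[C:9](c2ncco2)[C:6](CC#N)(CC#N)[S:3][O:4]1`. The step drawn here, read from left to right, is a 1,3-dipolar cycloaddition of a sulfine (a thiocarbonyl oxide) to an alkyne. Partner A is `N#CC[C:6](CC#N)=[S+:3][O-:4]`, which bears S3, O4 and C6, and partner B is `C[C:2]#[C:9]c1ncco1`, which bears C2 and C9.

What can you read off? C6 carries two cyanomethyl groups and a double bond to S3, and S3 carries O4. C2 bears a methyl group, C9 bears an oxazole ring, and a triple bond joins C2 to C9. C6-C9 and O4-C2 are the new bonds, and they close a ring of five atoms: C2, C9, C6, S3 and O4. The drawn product keeps a double bond between C2 and C9, and the C6-S3 double bond drops to a single bond.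

What would a reader of these structures make of the barrier? The forecaster reasoned that the linear triple bond must bend on its way into the ring. The forecaster judged the sulfine a stabilized and unreactive dipole. Those two points should make the step demanding, and the forecaster inferred a figure for the climb above the complex from them.

What of the two forming bonds? The forecaster expected the C6-C9 bond to be the more developed of the two, with its larger orbital coefficients and more polarizable atoms. The O4-C2 bond was expected to trail it, and the forecaster guessed a distance for each.

And the position of the saddle point? The forecaster concluded that both bonds would still be short of their final lengths, and that the triple bond would be only partly bent. That should place the transition state centrally on the path, neither early nor late.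

Now the calculation. The level is B3LYP-D3(BJ)/def2-TZVP//B3LYP-D3(BJ)/def2-SVP in the gas phase and the energies are given in electronic energy, unless something else is named; a barrier is counted from the complex of the two partners. How far apart do the two ends of the path lie? The calculation gives a reaction energy of -38.9 kcal/mol in electronic energy between the minima at the two ends of the path at B3LYP-D3(BJ)/def2-TZVP//B3LYP-D3(BJ)/def2-SVP in the gas phase. Along the path the bonds change in one stage.

How high is the climb on the way? Try the two continuum media. Going from the gas phase to the SMD (solvation model based on density) continuum model of acetonitrile at B3LYP-D3(BJ)/def2-SVP, in electronic energy, raises the barrier, counted from the complex of the two partners, by 1.2 kcal/mol. Going from the gas phase to the SMD (solvation model based on density) continuum model of toluene at B3LYP-D3(BJ)/def2-SVP, in electronic energy, moves the barrier, counted from the complex of the two partners, by 0.8 kcal/mol, which counts as about the same. Now compare five levels of theory. Keeping the structures of the saddle point and of the minima on both sides as B3LYP-D3(BJ)/def2-SVP gave them, the barrier in electronic energy above the complex of the two partners in the gas phase is 20.8 kcal/mol at B3LYP-D3(BJ)/def2-SVP, 23.0 kcal/mol at M06-2X/6-311+G(d,p), 19.8 kcal/mol at PBE0-D3(BJ)/def2-SVP, 25.8 kcal/mol at ωB97X-D/6-311+G(d,p) and 25.7 kcal/mol at B3LYP-D3(BJ)/def2-TZVP. The blind forecast of 22.0 kcal/mol for the barrier in electronic energy above the complex of the two partners at B3LYP-D3(BJ)/def2-TZVP//B3LYP-D3(BJ)/def2-SVP in the gas phase came out 3.7 kcal/mol too low.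

Where do the new bonds end up? The closed ring has a C6-C9 distance of 1.53 Å at the product end of the path and an O4-C2 distance of 1.35 Å. And at the saddle point? The optimised structure has a C6-C9 distance of 2.35 Å at the transition state. The forecast of 2.20 Å for C6-C9 came out 0.15 Å too short, which counts as a hit. On the oxygen side stands an O4-C2 distance of 2.09 Å. The forecast of 2.50 Å for O4-C2 came out 0.41 Å too long.

Now for the electrons. The charges are IAO charges and the bond orders are of Wiberg's kind, in the IAO basis, at B3LYP-D3(BJ)/def2-SVP. Does charge pass between the partners? Partner A has taken up 0.06 e of charge at the transition state, and partner B has given up 0.06 e of charge at the transition state. Atom by atom, C6 carries -0.18 e on C6 at the reactant end of the path, then -0.10 e on C6 at the transition state. O4 carries -0.79 e on O4 at the reactant end of the path, then -0.70 e on O4 at the transition state. Which pairing of frontier orbitals lies closer? The gap from the HOMO of partner A to the LUMO of partner B at B3LYP-D3(BJ)/def2-SVP, 6.8 eV, is larger than the gap from the HOMO of partner B to the LUMO of partner A at B3LYP-D3(BJ)/def2-SVP, 3.3 eV.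

Look at the bonds once more. The bond order of C6-C9 at the transition state, 0.29, and that of O4-C2, 0.31, are about the same. Three bonds of the partners carry a bond order of 1.33 for C6-S3 at the transition state, a bond order of 2.32 for C9-C2 and a bond order of 1.14 for S3-O4. How far have the forming bonds come? C6-C9 has covered 30% of the way to its product bond order, and O4-C2 has covered 28% of the way to its product bond order. On average the two forming bonds stand at 29% of their change in bond order. The blind forecast that the transition state would be central does not hold: the saddle point is early.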